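`C[N-:5][N+:8]#[C:3]C(F)(F)F.C[C:9](CO)=[CH2:4]>>C[N:5]1[N:8]=[C:3](C(F)(F)F)[C@@:9](C)(CO)[CH2:4]1`

`C[N-:5][N+:8]#[C:3]C(F)(F)F.C[C:9](C)=[CH2:4]>>C[N:5]1[N:8]=[C:3](C(F)(F)F)[C:9](C)(C)[CH2:4]1`

One class holds both reactions shown: taken from left to right as drawn, either one is a 1,3-dipolar cycloaddition of a nitrile imine to an alkene.

One change separates the two structures: the hydroxymethyl member carries a hydroxymethyl group on C9 where the methyl member carries a methyl group. Each left-hand side holds two molecules. One is the nitrile imine, a chain of C3, N8 and N5, with a trifluoromethyl group on C3, a methyl group on N5, a positive formal charge on N8 and a negative formal charge on N5. The other is the alkene: a methylene end, C4, double-bonded to C9, and C9 also holds a methyl group beside the group that varies. Each right-hand side holds one molecule, a neutral ring of five atoms: N5, N8, C3, C9 and C4. Two bonds form, the same two in both members: C3-C9 and N5-C4. No bond is lost outright. C9-C4 drops to a single bond, and C3-N8, drawn triple on the left, is drawn double in the ring. The varied group sits directly on C9, an atom whose bonds change: an alkene carbon on the left, a ring carbon bonded to C3 and C4 on the right. In the hydroxymethyl group, the oxygen is separated from C9 by the group's own carbon.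

What is compared throughout is the electronic reaction energy at B3LYP-D3(BJ)/def2-SVP; for both members the reaction energy is taken between the separate, relaxed molecules of the two sides, right-hand side less left-hand side; the same structures, those optimised in the gas phase, are used in both media; which member has the lower, that is the more negative, reaction energy is said only for differences above 1.0 kcal/mol.

In the gas phase the reaction energy of the hydroxymethyl member is -73.0 kcal/mol and that of the methyl member -69.1 kcal/mol; the hydroxymethyl member's reaction energy is the lower of the two, by 3.9 kcal/mol.

In a conductor-like polarizable continuum model of toluene, -71.8 kcal/mol is computed as the reaction energy of the hydroxymethyl member, -68.8 kcal/mol as that of the methyl member; the two differ by 3.0 kcal/mol, with the hydroxymethyl member the lower.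

Subtracting the hydroxymethyl member's reaction energy from the methyl member's gives the energy of a formal exchange: the methyl member's reaction forwards, the hydroxymethyl member's backwards.

The hydroxymethyl member's reaction energy shifts by +1.2 kcal/mol between the gas phase and the conductor-like model of toluene; the methyl member's shifts by +0.3 kcal/mol; the difference was +3.9 kcal/mol and becomes +3.0 kcal/mol: a change of 0.9 kcal/mol.

For this class the count runs over 149 pairs, which draw on 178 reactions: signs aside, the median is 0.7 kcal/mol for a reaction energy's shift and 0.4 kcal/mol for a difference's change, and 0.6 kcal/mol bounds the change in eight pairs out of ten; a lower member can be named in the gas phase in 101 pairs: in the conductor-like model of toluene the same member is lower in 92, the other in none, and the call is too close in 9; this pair is part of that count.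

If the pair is a new one of this class, no correction is applied: the difference in the gas phase is taken over in the conductor-like model of toluene, and eight times out of ten that misses by 0.6 kcal/mol or less; the lower member stays the lower in 92 of 101 pairs that can be ranked; the 0.4 kcal/mol of a difference compares with 0.7 kcal/mol for a reaction energy on its own: larger, though not double; whether the continuum model is right in itself, these counts do not say.

This pair's own difference changes by 0.9 kcal/mol between the two settings, outside the rule's 0.6 kcal/mol; the hydroxymethyl member stays the lower member, in the gas phase and in the conductor-like model of toluene.

How often such an estimate holds was counted on some computed cases of the class; for further cases it may hold less often.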